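Look at the two reactants as drawn before you think about any energy. The amino member is `N/[C:7](O)=[C:3](\N)[C:9](=[O:8])[OH:6]`, the hydrogen member `N/[C:3]([C:9](=[O:8])[OH:6])=[CH:7]/O`. In both, C3 carries an amino group and is joined on one side to the acid carbon C9 and on the other to C7. C9 bears the carbonyl oxygen O8 and the hydroxyl oxygen O6. C7 bears a hydroxyl group. What else sits on C7? In one member an amino group, in the other a hydrogen, and that is the whole change.

Where does this position stand relative to the reacting atoms? On one of them. The bond C7-O6 forms and the bond C9-O6 breaks, as you can follow in `N/[C:7](O)=[C:3](\N)[C:9](=[O:8])[OH:6]>>N[C:7](O)([OH:6])[C:3](N)=[C:9]=[O:8]`. The hydroxyl group moves from the acid carbon to C7, and the varied group sits on the very carbon that receives it.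

What would you expect from the structures alone? The forecaster reasoned that the amino group on C7 would already be tied into conjugation with the carboxyl group. It reasoned that this delocalisation would have to be given up as C7 takes a fourth substituent. The forecaster thought that the hydrogen member would give up less of it, and that the lone pairs of three heteroatoms around C7 would repel one another in the amino member. It therefore expected the hydrogen member to have the lower barrier, by a moderate margin.

A word on conventions: what follows is electronic energy at ωB97M-V/def2-TZVP on geometries from B3LYP-D3(BJ)/def2-SVP in the gas phase wherever nothing else is named, with each barrier counted from the minimum at the reactant end of the path. As to which member: the blind forecast that the hydrogen member would have the lower barrier does not hold: the barrier in electronic energy above the minimum at the reactant end of the path at ωB97M-V/def2-TZVP//B3LYP-D3(BJ)/def2-SVP in the gas phase for the hydrogen member, 62.5 kcal/mol, is higher than that for the amino member, 57.7 kcal/mol. And the size of the gap? Here the blind forecast of 3.0 kcal/mol for the gap by which the hydrogen member would lie below the other, both barriers taken in electronic energy above the minimum at the reactant end of the path at ωB97M-V/def2-TZVP//B3LYP-D3(BJ)/def2-SVP in the gas phase, came out 7.8 kcal/mol too large. Put from one member to the other, the barrier in electronic energy above the minimum at the reactant end of the path at ωB97M-V/def2-TZVP//B3LYP-D3(BJ)/def2-SVP in the gas phase of the amino member lies 4.8 kcal/mol below that of the hydrogen member.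

Now look at each transition state, bond by bond. Keep in mind that the bond orders are of Wiberg's kind, in the IAO basis, at B3LYP-D3(BJ)/def2-SVP. The varied group stands on C7. The bond to ask about at once is C7-O6, and the calculation finds that the share of its change in bond order that C7-O6 has made at the transition state of the amino member, 49%, is larger than that at the transition state of the hydrogen member, 40%. Then the bond at the acid carbon: the share of its change in bond order that C9-O6 has made at the transition state of the hydrogen member, 31%, is smaller than that at the transition state of the amino member, 51%. How evenly do the bonds change? In the computed structures the synchronicity at the transition state of the amino member, 0.99, is larger than that at the transition state of the hydrogen member, 0.88. Where on the path does each saddle point lie? You find that the transition state of the hydrogen member is early, while the transition state of the amino member is central. And where does the step end? For the two products, the reaction energy in electronic energy between the minima at the two ends of the path at ωB97M-V/def2-TZVP//B3LYP-D3(BJ)/def2-SVP in the gas phase for the hydrogen member, 30.4 kcal/mol, is lower than that for the amino member, 37.5 kcal/mol.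

Which feature of the transition state goes with the barrier in this pair? In this pair the lower barrier in electronic energy above the minimum at the reactant end of the path at ωB97M-V/def2-TZVP//B3LYP-D3(BJ)/def2-SVP in the gas phase goes with the larger mean share of their change in bond order that the two forming and breaking bonds have made at the transition state.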